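The forecaster could see the structures, the bonds that change, the level, the medium and what was asked. It could see no number of the calculation. I start where it started, with the drawing.

The reaction as drawn is `COC/[CH:8]=[S+:6]/[O-:4].C[C:3]#[C:7]Br>>COC[C@@H:8]1[S:6][O:4][C:7](Br)=[C:3]1C`.

As drawn, from left to right, this step is a 1,3-dipolar cycloaddition of a sulfine (a thiocarbonyl oxide) to an alkyne.

Partner A is `COC/[CH:8]=[S+:6]/[O-:4]`, which bears O4, S6 and C8, and partner B is `C[C:3]#[C:7]Br`, which bears C3 and C7.

I read the atoms one by one. In partner A, C8 carries the methoxymethyl group and one hydrogen, and a double bond joins it to S6. S6 also carries O4. The formal charges are positive on sulfur and negative on oxygen. In partner B, C3 carries a methyl group and C7 carries the bromine. A triple bond joins those two carbons.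

Now the changes. Two bonds form, C8-C3 and O4-C7. That closes a five-membered ring of C8, S6, O4, C7 and C3. C8-S6 drops to a single bond. The triple bond between C3 and C7 becomes a double bond. C8 is a stereocentre in the product. I fix that picture and move on.

Next comes the reasoning from that drawing alone. The forecaster judged the sulfine a moderately reactive dipole. It judged the alkyne unactivated apart from the bromine. The forecaster reasoned that the height of the barrier should follow from these two judgements. The forecaster argued that the step should be strongly exothermic. It reasoned that such a step should have a transition state that is not late. The forecaster reasoned from this and from the stiffness of the alkyne that the transition state should be central. The forecaster thought the oxygen end of a sulfine a reluctant partner. It expected C8-C3 to be the shorter of the two forming distances at the transition state. It guessed a figure for each distance and one for the barrier.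

Now I open the calculation and go straight to the saddle point. The optimised structure has a single imaginary frequency of 407i cm-1. Where does that motion put its weight? C8-C3 makes up 58% of the stretching of the two forming bonds in the imaginary mode, and O4-C7 makes up 42% of the stretching of the two forming bonds in the imaginary mode. Does the path pause anywhere on the way? The path has a single stage.

I take the carbon-carbon distance next. The saddle point shows a C8-C3 distance of 2.28 Å at the transition state. The forecast of 2.20 Å for C8-C3 was 0.08 Å too short, which counts as a hit.

Now the carbon-oxygen contact. Here I find an O4-C7 distance of 2.21 Å. The forecast of 2.38 Å for O4-C7 was 0.17 Å too long. The guess that C8-C3 would be the shorter of the two forming distances does not hold.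

For comparison I look at the finished ring, which carries a C8-C3 distance of 1.52 Å at the product end of the path and an O4-C7 distance of 1.36 Å.

Distances are one measure, and I want a second. By bond order is meant the Wiberg bond order in the IAO basis, by charge the IAO charge, at B3LYP-D3(BJ)/def2-SVP. The saddle point holds C8-C3 with a bond order of 0.31 at the transition state and O4-C7 with a bond order of 0.26. The bonds already present show C8-S6 with a bond order of 1.36, C3-C7 with a bond order of 2.42 and S6-O4 with a bond order of 1.17. How far along is that, counted from start to finish? C8-C3 has made 31% of its change in bond order, and O4-C7 has made 24% of its change in bond order. The two forming bonds have made 27% of their change in bond order on average. So where on the path does the saddle point sit? The blind forecast that the transition state would be central does not hold: the saddle point is early.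

I move from shape to energy. Unless something else is named, an energy here is an enthalpy at PBE0-D3(BJ)/def2-TZVP on geometries from B3LYP-D3(BJ)/def2-SVP in the gas phase, and a barrier is counted from the separated molecules.

Which orbital pair lies closer across the two partners? The gap from the HOMO of partner A to the LUMO of partner B at B3LYP-D3(BJ)/def2-SVP, 7.4 eV, is larger than the gap from the HOMO of partner B to the LUMO of partner A at B3LYP-D3(BJ)/def2-SVP, 4.6 eV. Does charge move between them on the way up? Partner A has taken up 0.03 e of charge at the transition state, and partner B has given up 0.03 e of charge at the transition state. I check one carbon at each new bond. For the first I set -0.40 e on C8 at the reactant end of the path beside -0.31 e on C8 at the transition state. For the second I set -0.23 e on C7 at the reactant end of the path beside -0.13 e on C7 at the transition state.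

What does it cost to bend the partners into that shape? The electronic distortion energy of partner A at B3LYP-D3(BJ)/def2-SVP in the gas phase, 13.4 kcal/mol, and that of partner B, 12.6 kcal/mol, are about the same. Against that stands an electronic interaction energy of -11.8 kcal/mol between the two distorted partners at the transition state at B3LYP-D3(BJ)/def2-SVP in the gas phase. The 13.4 kcal/mol of electronic energy to distort partner A, the 12.6 kcal/mol of electronic energy to distort partner B and the electronic interaction energy of -11.8 kcal/mol between them add up to the barrier of 14.2 kcal/mol in electronic energy above the separated molecules at B3LYP-D3(BJ)/def2-SVP in the gas phase.

Now the whole step, from one side of the arrow to the other. The calculation reaches a reaction energy of -54.7 kcal/mol in enthalpy between the separate, relaxed molecules of the two sides at PBE0-D3(BJ)/def2-TZVP//B3LYP-D3(BJ)/def2-SVP in the gas phase.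

One question remains, the height of the climb in enthalpy. The calculation arrives at a barrier in enthalpy above the separated molecules at PBE0-D3(BJ)/def2-TZVP//B3LYP-D3(BJ)/def2-SVP in the gas phase that comes to 22.9 kcal/mol. The blind forecast of 19.0 kcal/mol for the barrier in enthalpy above the separated molecules at PBE0-D3(BJ)/def2-TZVP//B3LYP-D3(BJ)/def2-SVP in the gas phase was 3.9 kcal/mol too low.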